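On the drawing `C[C:1](C[NH:7][CH:6](C)C)=[O:2]>>C[C:1]1([O:2][CH:6](C)C)C[NH:7]1`, the carbonyl carbon C1 carries a methyl group and a methylene group, and that methylene group is bonded to the amine nitrogen N7. N7 bears one hydrogen and C6, the carbon of an isopropyl group, which holds two methyl groups and one hydrogen. In this step, as in every member of its class, a carbon-nitrogen bond forms, a carbon-oxygen bond forms, a carbon-nitrogen bond breaks and a carbon-oxygen double bond becomes a single bond; the members are steps that start from one molecule, all from two public data sets and recomputed here. Of a structure only the changing bonds, and which of them have an atom in common, decide on membership; 9 non-hydrogen atoms is the largest member's size. The reactant `C[C:1](=[O:2])C[NH:7][CH:6](C)C` is an open-chain amino ketone: the carbonyl oxygen O2 is bonded to C1 alone, and C1 and N7 are linked only through the methylene carbon. In this step C6 changes partner: C6-N7 breaks and C6-O2 forms. N7 takes up C1 in its place: N7-C1 forms, and C1-O2 drops to a single bond. At the saddle point C1, O2, C6 and N7 form a ring of four atoms. The product `C[CH:6](C)[O:2][C:1]1(C)C[NH:7]1` is an aziridine, with a new ring of three atoms: C1, the methylene carbon and N7. In it C1 bears the methyl group and O2 beside its two ring bonds, O2 links C1 to the isopropyl carbon C6 as an ether oxygen, and N7 bears one hydrogen and its two ring bonds. The two barriers told here count from the minimum at the reactant end of the path; in this class one molecule passes through the saddle point; all at B3LYP-D3(BJ)/def2-SVP in the gas phase, the geometries and harmonic frequencies too. The zero-point energy is the vibrational energy left at absolute zero; the saddle point's share less the starting point's is added to the electronic barrier. This step's barrier goes from 92.1 kcal/mol in electronic energy to 89.5 kcal/mol with zero-point energy: by -2.6 kcal/mol. 104 steps of the class are counted: their median correction is -1.8 kcal/mol, and four of five run from -3.2 kcal/mol to -0.8 kcal/mol; this step's correction lies inside that range. To estimate a further step of this class, take 1.8 kcal/mol off its electronic barrier and expect to be within 1.4 kcal/mol, as for at least four in five counted steps. Tried on this step: 92.1 kcal/mol with 1.8 kcal/mol taken off comes to 90.3 kcal/mol; the calculation gives 89.5 kcal/mol: 0.8 kcal/mol off, inside the margin.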